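What can be read off before any calculation? The two reactants, `CO[C:2](=[CH2:9])[O:3][CH2:6][C:5](C1CC1)=[CH2:7]` and `CO[C:2](=[CH2:9])[O:3][CH2:6][C:5](C(=O)N(C)C)=[CH2:7]`, share the same six reacting atoms: C9, C2, O3, C6, C5 and C7. C5 bears a cyclopropyl group in the first and a dimethylcarbamoyl group in the second, and nothing else differs. C9-C7 forms and O3-C6 breaks. C2-O3 rises to a double bond and C9-C2 drops to a single bond, while C6-C5 rises to a double bond and C5-C7 drops to a single bond. C5 keeps its three neighbours, and two of them, C6 and C7, are the atoms where a bond breaks and a bond forms.

What should the group on C5 do to the barrier? The forecaster reasoned that carbon-oxygen cleavage would run ahead of carbon-carbon bond formation. It reasoned that the allyl piece would then carry cation-like character over C5, C6 and C7. The forecaster expected a cyclopropyl group on C5 to stabilize that electron-poor character as a soft donor, which is probably mistaken, since an allyl cation's empty orbital lies on the end carbons, here C6 and C7, and has a node at C5. The forecaster thought that the dimethylcarbamoyl group would stabilize the reactant by conjugation with the C5-C7 double bond and that it would pull density from the allyl piece at the transition state. The forecaster concluded that the cyclopropyl member would have the lower barrier by a gap it could name.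

The level is ωB97M-V/def2-TZVP//B3LYP-D3(BJ)/def2-SVP in the gas phase and the energies are given in electronic energy, unless something else is named; a barrier is counted from the reactant at its lowest located minimum. The blind forecast that the cyclopropyl member would have the lower barrier does not hold: the barrier in electronic energy above the reactant at its lowest located minimum at ωB97M-V/def2-TZVP//B3LYP-D3(BJ)/def2-SVP in the gas phase for the cyclopropyl member, 28.0 kcal/mol, is higher than that for the dimethylcarbamoyl member, 24.3 kcal/mol. As for the size, the blind forecast of 1.5 kcal/mol for the gap by which the cyclopropyl member would lie below the other, both barriers taken in electronic energy above the reactant at its lowest located minimum at ωB97M-V/def2-TZVP//B3LYP-D3(BJ)/def2-SVP in the gas phase, came out 5.2 kcal/mol too large. How far apart do the two members stand? The barrier in electronic energy above the reactant at its lowest located minimum at ωB97M-V/def2-TZVP//B3LYP-D3(BJ)/def2-SVP in the gas phase of the cyclopropyl member lies 3.7 kcal/mol above that of the dimethylcarbamoyl member.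

What has to be known now is the geometry and the charge distribution at each transition state. The bond orders are of Wiberg's kind, in the IAO basis and the charges are IAO charges, at B3LYP-D3(BJ)/def2-SVP. In both members the calculation has the six reacting atoms in a boat. For the forming bond at C7, C9-C7 at the transition state of the dimethylcarbamoyl member, 2.25 Å, is shorter than that bond at the transition state of the cyclopropyl member, 2.54 Å. For the breaking bond at C6, O3-C6 at the transition state of the dimethylcarbamoyl member, 1.69 Å, is shorter than that bond at the transition state of the cyclopropyl member, 1.87 Å. How evenly do the two bonds move inside each member? At the transition state of the dimethylcarbamoyl member, C9-C7 and O3-C6 are about equally far along, and O3-C6 is further along than C9-C7 at the transition state of the cyclopropyl member. Where on the path do the two saddle points stand? The transition state is early in both members.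

Now the charges on the reacting atoms. The charge on O3 at the transition state of the cyclopropyl member, -0.44 e, is more negative than that at the transition state of the dimethylcarbamoyl member, -0.40 e, and the charge on C6 at the transition state of the cyclopropyl member, -0.11 e, is more negative than that at the transition state of the dimethylcarbamoyl member, -0.07 e. At the attacking end, the charge on C9 at the transition state of the dimethylcarbamoyl member, -0.39 e, and that at the transition state of the cyclopropyl member, -0.39 e, are about the same.

Where does the step end? The reaction energy in electronic energy between the separate, relaxed molecules of the two sides at ωB97M-V/def2-TZVP//B3LYP-D3(BJ)/def2-SVP in the gas phase for the dimethylcarbamoyl member, -39.1 kcal/mol, is lower than that for the cyclopropyl member, -36.2 kcal/mol. A second pair of barriers comes from the geometry calculation itself: the barrier in electronic energy above the reactant at its lowest located minimum at B3LYP-D3(BJ)/def2-SVP in the gas phase for the cyclopropyl member, 22.2 kcal/mol, is higher than that for the dimethylcarbamoyl member, 18.5 kcal/mol.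

Does the C9-C7 distance at the transition state go along with the barrier here?

In this pair the lower barrier in electronic energy above the reactant at its lowest located minimum at ωB97M-V/def2-TZVP//B3LYP-D3(BJ)/def2-SVP in the gas phase goes with the shorter C9-C7 distance at the transition state.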